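`O=C1CC[N+:1](=[CH2:2])[N-:9]1.C[CH:8]=[CH2:4]>>C[C@@H:8]1[CH2:2][N:1]2CCC(=O)[N:9]2[CH2:4]1`

`O=C1CC[N+:1](=[CH2:2])[N-:9]1.COC[CH:8]=[CH2:4]>>COC[C@H:8]1[CH2:2][N:1]2CCC(=O)[N:9]2[CH2:4]1`

The two reactions shown share their class: either one, taken from left to right as drawn, is a 1,3-dipolar cycloaddition of an azomethine imine to an alkene.

Both the methyl member and the methoxymethyl member have on the left-hand side the ring compound `[CH2:2]=[N+:1]1CCC(=O)[N-:9]1`, which carries the methylene carbon C2 on the positively charged N1 and has the negatively charged N9 bonded to the carbonyl carbon. Beside it stands an alkene with the double bond between C8 and C4, where C4 is the methylene end: `[CH2:4]=[CH:8]C` in the methyl member, `[CH2:4]=[CH:8]COC` in the methoxymethyl member. The right-hand side is one uncharged molecule, `C[C@@H:8]1[CH2:2][N:1]2CCC(=O)[N:9]2[CH2:4]1` for the methyl member and `COC[C@H:8]1[CH2:2][N:1]2CCC(=O)[N:9]2[CH2:4]1` for the methoxymethyl member, with two five-membered rings fused at their two nitrogen atoms. In both reactions, C2-C8 and N9-C4 form as new bonds. C2-N1 drops to a single bond, and C8-C4 drops to a single bond. The one group that is changed is the methyl group of the one member and the methoxymethyl group of the other, which is joined through its methylene carbon. On each side it sits directly on C8, an atom whose bonds change: an alkene carbon on the left, a ring carbon bonded to C2 and C4 on the right. The oxygen of the methoxymethyl group stands one carbon away from C8.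

Reaction energies are ranked with their signs, the more negative being the lower, and not ranked at 1.0 kcal/mol or less apart; the same structures, optimised at B3LYP-D3(BJ)/def2-SVP, are used for both kinds of energy, and the harmonic frequencies come from that level; neither the level nor the medium changes: each number is a reaction energy at B3LYP-D3(BJ)/def2-SVP in the gas phase; a reaction energy is, for both members, the difference between the separate, relaxed molecules of the two sides, left-hand side subtracted from right-hand side; in the free energies the temperature is 298.15 K and each molecule is an ideal gas at 1 atm; two molecules end as one in both reactions: translation and rotation are given up for vibration, a loss of entropy that the free energy counts and the electronic energy does not.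

Taken in electronic energy, the reaction energy is -42.2 kcal/mol in the methyl member's case and -44.6 kcal/mol in the methoxymethyl member's; the difference comes to 2.4 kcal/mol, and the lower value belongs to the methoxymethyl member.

In free energy the methyl member shows a reaction energy of -23.4 kcal/mol, the methoxymethyl member one of -25.8 kcal/mol; the two differ by 2.4 kcal/mol, with the methoxymethyl member the lower.

The difference, the methoxymethyl member's reaction energy less the methyl member's, is itself a reaction energy: that of a formal exchange, the methoxymethyl member's reaction run forwards and the methyl member's run backwards.

The shifts from electronic energy to free energy are +18.8 kcal/mol (the methyl member) and +18.8 kcal/mol (the methoxymethyl member); the difference is -2.4 kcal/mol both times: unchanged to the tenth.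

For this class the count runs over 288 pairs, which draw on 303 reactions: a reaction energy shifts by 18.9 kcal/mol in the median, a difference by 0.5 kcal/mol (sizes only); eight in ten differences change by 0.9 kcal/mol at most; a lower member can be named in electronic energy in 200 pairs: in free energy the same member is lower in 175, the other in none, and the call is too close in 25; the pairs counted for the class include this pair.

For a pair of the class that was not counted, carry the difference in electronic energy over unchanged; eight times out of ten the difference in free energy lies within 0.9 kcal/mol of that; the ranking is kept in 175 of 200 ranked pairs; for a single reaction energy the median shift is 18.9 kcal/mol: at least twice a difference's 0.5 kcal/mol; agreement between the two settings is counted; the accuracy of the harmonic treatment is a separate matter.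

In this pair the difference is the same to the tenth at both settings, within the rule's 0.9 kcal/mol; in electronic energy as in free energy, the lower reaction energy belongs to the methoxymethyl member.

How often such an estimate holds was counted on some computed cases of the class; for further cases it may hold less often.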